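Start with the two drawings. In both reactions a furan meets the nitroso compound `C[N:4]=[O:8]`, and the nitrogen-oxygen double bond adds across the furan ring. The cyano member starts from `N#C[c:5]1[cH:7][cH:3]o[cH:6]1` and the bromo member from `Br[c:5]1[cH:7][cH:3]o[cH:6]1`. C3 and C6 are the two ring carbons on either side of the furan oxygen. C3-N4 forms and C6-O8 forms, and the reacting atoms make a ring of six atoms at the endo transition state. The group that is changed sits on C5. C5 gets no new bond itself, but it is the direct neighbour of C6, where the oxygen of the nitroso group arrives. C3 lies on the other side of the ring, with C7 between it and C5. The whole reaction of the cyano member reads `N#C[c:5]1[cH:7][cH:3]o[cH:6]1.C[N:4]=[O:8]>>C[N:4]1[C@H:3]2O[C@H:6]([C:5](C#N)=[CH:7]2)[O:8]1`.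

What would a chemist make of this swap with only the drawings at hand? The forecaster reasoned that the nitroso compound takes up electron density from the furan. It argued that any group pulling density out of the furan ring should raise the barrier. The cyano group was thought to pull hard, both through the bonds and through its conjugation with the ring carbons. The forecaster judged that bromine also pulls through the bond, but that its lone pairs would push some density back into the ring. The forecaster expected the bromo member to have the lower barrier, with a gap of a few units of energy between the two.

A word on the energies that come next: barriers are counted from the separated molecules; unless something else is named they are given in electronic energy, in the gas phase, at ωB97M-V/def2-TZVP//B3LYP-D3(BJ)/def2-SVP. On the ordering of the two members, the blind forecast that the bromo member would have the lower barrier holds: the barrier in electronic energy above the separated molecules at ωB97M-V/def2-TZVP//B3LYP-D3(BJ)/def2-SVP in the gas phase for the bromo member, 19.7 kcal/mol, is lower than that for the cyano member, 21.0 kcal/mol. The blind forecast of 2.5 kcal/mol for the gap by which the bromo member would lie below the other, both barriers taken in electronic energy above the separated molecules at ωB97M-V/def2-TZVP//B3LYP-D3(BJ)/def2-SVP in the gas phase, came out 1.2 kcal/mol too large, which counts as a hit. Taken from one member to the other, the barrier in electronic energy above the separated molecules at ωB97M-V/def2-TZVP//B3LYP-D3(BJ)/def2-SVP in the gas phase of the cyano member lies 1.3 kcal/mol above that of the bromo member.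

Now to the two transition states, with the new bond next to the changed group in mind. For what is said about the bonds, the bond orders are of Wiberg's kind, in the IAO basis, at B3LYP-D3(BJ)/def2-SVP. In the calculation, at the transition state of the cyano member, C6-O8 is less advanced than C3-N4. With bromine on C5, C3-N4 is further along than C6-O8 at the transition state of the bromo member. As for the place along the path, the transition state is central in both members. Set side by side, the two members are about the same in the mean share of their change in bond order that the two forming bonds have made, the share of its change in bond order that C3-N4 has made, the share of its change in bond order that C6-O8 has made and the synchronicity, all at the transition state.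

Where does each step end? For the products, the reaction energy in electronic energy between the separate, relaxed molecules of the two sides at ωB97M-V/def2-TZVP//B3LYP-D3(BJ)/def2-SVP in the gas phase for the bromo member, -8.5 kcal/mol, is lower than that for the cyano member, -5.9 kcal/mol. The geometries come from a simpler method, and there the barrier in electronic energy above the separated molecules at B3LYP-D3(BJ)/def2-SVP in the gas phase for the bromo member, 14.4 kcal/mol, is lower than that for the cyano member, 15.6 kcal/mol.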